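Two bonds have to be made in `c1coc(/[CH:3]=[CH:4]/[CH:8]=[CH2:9])c1.CCC[CH:1]=[O:6]>>CCC[C@H:1]1[CH2:9][CH:8]=[CH:4][C@@H:3](c2ccco2)[O:6]1`: C9-C1 and C3-O6. The methylene end C9 of the chain in `[CH2:9]=[CH:8]/[CH:4]=[CH:3]/c1ccco1` bonds to the carbonyl carbon C1 of `CCC[CH:1]=[O:6]`, and the carbonyl oxygen O6 bonds to C3, the chain carbon that carries the furan ring. As drawn, C1-O6 drops to a single bond, C9-C8 and C4-C3 each drop to a single bond, and C8-C4 rises to a double bond. The atoms C1, C9, C8, C4, C3 and O6 then make up the six-membered ring of `CCC[C@H:1]1[CH2:9][CH:8]=[CH:4][C@@H:3](c2ccco2)[O:6]1`, with the propyl group on C1 and the furan ring on C3. The step drawn here, read from left to right, is a hetero-Diels-Alder reaction of a diene with a heterodienophile.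

The saddle point and the minima on both sides were optimised at B3LYP-D3(BJ)/def2-SVP in the gas phase, and each further level is a single point on those structures. At the saddle point the reacting atoms form a ring of six atoms, and the transition state is endo, with propyl as the reference group. For the energies of this step, energies are given in electronic energy at B3LYP-D3(BJ)/def2-SVP in the gas phase and a barrier is counted from the separated molecules, unless something else is named. What happens to the barrier at B3LYP-D3(BJ)/6-31G(d), and what happens to it at PBE0-D3(BJ)/def2-SVP? How high is it at each level?

The first single point exchanges the basis set and keeps the functional. With B3LYP-D3(BJ)/def2-SVP as the reference, B3LYP-D3(BJ)/6-31G(d)//B3LYP-D3(BJ)/def2-SVP moves the barrier, counted from the separated molecules, by no more than 0.8 kcal/mol, in electronic energy in the gas phase: the two values count as about the same. The second single point exchanges the functional and keeps the basis set. With B3LYP-D3(BJ)/def2-SVP as the reference, PBE0-D3(BJ)/def2-SVP//B3LYP-D3(BJ)/def2-SVP gives a barrier, counted from the separated molecules, that is 1.9 kcal/mol lower, in electronic energy in the gas phase. Next comes the height of the barrier itself at each level. Keeping the structures of the saddle point and of the minima on both sides as B3LYP-D3(BJ)/def2-SVP gave them, the barrier in electronic energy above the separated molecules in the gas phase is 20.4 kcal/mol at B3LYP-D3(BJ)/def2-SVP, 19.6 kcal/mol at B3LYP-D3(BJ)/6-31G(d) and 18.5 kcal/mol at PBE0-D3(BJ)/def2-SVP.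

What separates the two sides of the step in energy? The level of the geometry yields a -17.9 kcal/mol reaction energy between the separate, relaxed molecules of the two sides, in electronic energy at B3LYP-D3(BJ)/def2-SVP in the gas phase. The single point with the exchanged basis set yields a -17.7 kcal/mol reaction energy between the separate, relaxed molecules of the two sides, in electronic energy at B3LYP-D3(BJ)/6-31G(d)//B3LYP-D3(BJ)/def2-SVP in the gas phase. The single point with the exchanged functional yields a -26.5 kcal/mol reaction energy between the separate, relaxed molecules of the two sides, in electronic energy at PBE0-D3(BJ)/def2-SVP//B3LYP-D3(BJ)/def2-SVP in the gas phase.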